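The bonds to make and break in `O=C(C(F)(F)F)[C@H:8]([C:3]#[CH:9])[O:5][CH:7]=[CH2:1]>>O=C(C(F)(F)F)[CH:8]=[C:3]=[CH:9][CH2:1][CH:7]=[O:5]`: C1-C9 forms and O5-C8 breaks. Now the left side, atom by atom. C8 is drawn with a defined configuration and carries one hydrogen, the ketone carbon of the trifluoroacetyl group, the alkyne carbon C3 and the ether oxygen O5. On its other side O5 is joined to C7, and C7 is doubly bonded to C1, the terminal methylene carbon. C3 is triply bonded to C9, the terminal alkyne carbon with one hydrogen. So the chain C1, C7, O5, C8, C3, C9 runs from one terminal carbon to the other, and its two ends, C1 and C9, are the atoms of the new bond. Neither side has a ring as drawn.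

The rest is bookkeeping within the same step. C1-C7 drops to a single bond and C7-O5 rises to a double bond, so the vinyl ether end becomes an aldehyde, with O5 as its carbonyl oxygen. C8-C3 rises to a double bond, and C3-C9 goes from triple to double as drawn. C3 then has two double bonds, one to C8 and one to C9: the three carbons C8, C3 and C9 make an allene, with the trifluoroacetyl group on C8 and the methylene carbon C1 on C9. No hydrogen changes its carbon: C1 keeps two, while C7, C8 and C9 keep one each. The trifluoroacetyl group stays as drawn. That makes one bond formed, one broken and four changing order, all at one saddle point, where the reacting atoms form a ring of six atoms: C1, C7, O5, C8, C3 and C9.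

How high is the barrier for this reorganisation?

Energies are electronic, at B3LYP-D3(BJ)/def2-SVP; the barrier is counted from the minimum at the reactant end of the path; each number in a solvent rests on single points at the gas-phase geometries and is set against the gas phase; 0.5 kcal/mol or less counts as about the same.

The calculation gives this step a barrier of 21.6 kcal/mol in the gas phase.

With the conductor-like model, acetonitrile lowers the barrier by 0.3 kcal/mol; toluene lowers it by 0.1 kcal/mol: both count as about the same as in the gas phase.

With SMD, acetonitrile lowers the barrier by 0.4 kcal/mol; toluene lowers it by 0.8 kcal/mol: the first counts as about the same as in the gas phase.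

For toluene SMD leaves the barrier 0.7 kcal/mol below the conductor-like model's, the larger of the two gaps between the models.

Charges are IAO charges.

The labelled atoms as drawn are the six chain atoms C1, C7, O5, C8, C3 and C9: at them C1-C9 forms, O5-C8 breaks, C7-O5 and C8-C3 rise to double bonds, C1-C7 drops to a single bond and C3-C9 goes from triple to double.

The labelled atoms bear about as much charge, whatever its sign, at the transition state as at the reactant end of the path.

Of every 100 steps computed alike whose labelled atoms bear about as much charge, signs aside, at the transition state, acetonitrile in the conductor-like model lowers the barrier in 51, leaves it about the same in 33 and raises it in 16: this step is one of the 33 with about the same barrier; in SMD acetonitrile leaves this step's barrier about the same.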